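I read the drawing before anything else. The step is `CC[C@@:6]1(c2ccc([N+](=O)[O-])cc2)[CH2:8][C:1](=O)[O:7]1>>CC[C:6](c1ccc([N+](=O)[O-])cc1)=[CH2:8].O=[C:1]=[O:7]`. On the left I see a ring of four atoms: three carbons and one oxygen. C6 is the ring carbon that carries the substituents: an ethyl group and a phenyl ring with a nitro group opposite the point of attachment. C6 is also bonded to O7 and to C8. C8 is a methylene, bonded to C6 and to C1. C1 is the carbonyl carbon, bonded to C8 and to O7, and it carries the second oxygen outside the ring. On the right stand two separate molecules.

I count what must change. C8-C1 breaks. C6-O7 breaks. C8-C6 rises to a double bond. O7-C1 rises to a double bond. The step drawn here, read from left to right, is a loss of carbon dioxide from a beta-lactone ([2+2] cycloreversion to an alkene).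

Now the questions. How high is the barrier of this step? Is that one number, or does the same saddle point carry several? What happens to it when I keep the geometry and change the level? Where does the step lead?

I fix my terms now: energies are given in electronic energy at ωB97M-V/def2-TZVP//B3LYP-D3(BJ)/def2-SVP in the gas phase, unless something else is named, and a barrier is counted from the reactant at its lowest located minimum. This step carries a barrier of 41.0 kcal/mol in electronic energy above the reactant at its lowest located minimum at ωB97M-V/def2-TZVP//B3LYP-D3(BJ)/def2-SVP in the gas phase. That is one number for this saddle point. Now I keep the structures and change the method alone. The barrier in electronic energy above the reactant at its lowest located minimum in the gas phase, always with the saddle point and the minima on both sides as optimised at B3LYP-D3(BJ)/def2-SVP, comes to 34.3 kcal/mol at B3LYP-D3(BJ)/def2-SVP, 34.1 kcal/mol at B3LYP/6-31G(d), 39.1 kcal/mol at ωB97X-D/6-311+G(d,p), 39.4 kcal/mol at ωB97X-D/def2-TZVP and 41.0 kcal/mol at ωB97M-V/def2-TZVP.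

Each of these can also be set against the level of the geometry itself. I take them one at a time. Going from B3LYP-D3(BJ)/def2-SVP to B3LYP/6-31G(d)//B3LYP-D3(BJ)/def2-SVP, in electronic energy in the gas phase, moves the barrier, counted from the reactant at its lowest located minimum, by 0.2 kcal/mol, which counts as about the same. Next, going from B3LYP-D3(BJ)/def2-SVP to ωB97X-D/6-311+G(d,p)//B3LYP-D3(BJ)/def2-SVP, in electronic energy in the gas phase, raises the barrier, counted from the reactant at its lowest located minimum, by 4.8 kcal/mol. Then, going from B3LYP-D3(BJ)/def2-SVP to ωB97X-D/def2-TZVP//B3LYP-D3(BJ)/def2-SVP, in electronic energy in the gas phase, raises the barrier, counted from the reactant at its lowest located minimum, by 5.2 kcal/mol.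

I turn to where the step leads: the two molecules on the right. The step has a reaction energy in electronic energy between the minima at the two ends of the path at B3LYP-D3(BJ)/def2-SVP in the gas phase that comes to -17.7 kcal/mol. It shows a reaction energy in electronic energy between the minima at the two ends of the path at ωB97M-V/def2-TZVP//B3LYP-D3(BJ)/def2-SVP in the gas phase that comes to -14.3 kcal/mol.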